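`CC(C)O/[CH:4]=[CH:2]/[CH2:6][B:9](Cl)Cl`

Question: how high is the barrier of this step, and how does that number depend on what is counted? C4 bears the isopropoxy group and is joined by a double bond to C2. C2 is joined to the methylene carbon C6, which bears B9 with its two chlorines. The reaction as drawn is `CC(C)O/[CH:4]=[CH:2]/[CH2:6][B:9](Cl)Cl>>CC(C)O[C@@H:4]([CH:2]=[CH2:6])[B:9](Cl)Cl`. B9-C4 forms and B9-C6 breaks; C6-C2 rises to a double bond and C2-C4 drops to a single bond. As drawn, from left to right, this step is a 1,3-borotropic shift of an allylboron compound.

The forecaster pictured boron bridging C6 and C4 with its empty p orbital on the allyl pi system. The forecaster reasoned that the two chlorines would raise the barrier by donating lone pair density into boron. The isopropoxy group on C4 was expected to work against that by pushing electron density into the allyl fragment. The forecaster inferred its figure for the barrier from these two effects. For the reaction energy, the forecaster reasoned that the product would lose the enol ether conjugation of the reactant and the stability of an internal alkene. It argued that boron and oxygen on the same carbon would pay back part of that cost, and, mistakenly, that boron on a secondary carbon would help too; in fact boron generally prefers the less substituted carbon. The forecaster concluded that the loss of the enol ether would weigh slightly heavier and leave the product above the reactant.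

For the numbers, the level is ωB97M-V/def2-TZVP//B3LYP-D3(BJ)/def2-SVP in the gas phase, the energies are given in electronic energy and a barrier is counted from the reactant at its lowest located minimum, unless something else is named. The calculation arrives at a barrier of 26.8 kcal/mol at ωB97M-V/def2-TZVP//B3LYP-D3(BJ)/def2-SVP in the gas phase, in electronic energy, above the reactant at its lowest located minimum. Concerning the height of the step, the blind forecast of 18.0 kcal/mol for the barrier in electronic energy above the reactant at its lowest located minimum at ωB97M-V/def2-TZVP//B3LYP-D3(BJ)/def2-SVP in the gas phase was 8.8 kcal/mol too low.

Zero-point energy is the vibrational energy that a molecule keeps even at absolute zero. With this term in place, the step shows a barrier of 26.1 kcal/mol at ωB97M-V/def2-TZVP//B3LYP-D3(BJ)/def2-SVP in the gas phase, in electronic energy with zero-point energy, above the reactant at its lowest located minimum. Enthalpy brings a barrier of 25.6 kcal/mol at ωB97M-V/def2-TZVP//B3LYP-D3(BJ)/def2-SVP in the gas phase, in enthalpy, above the reactant at its lowest located minimum. Free energy brings a barrier of 28.0 kcal/mol at ωB97M-V/def2-TZVP//B3LYP-D3(BJ)/def2-SVP in the gas phase, in free energy (harmonic, 1 atm), above the reactant at its lowest located minimum. Treating the low modes differently gives a barrier of 27.1 kcal/mol at ωB97M-V/def2-TZVP//B3LYP-D3(BJ)/def2-SVP in the gas phase, in free energy (low modes after Grimme, 1 atm), above the reactant at its lowest located minimum. The other standard state comes to a barrier of 28.0 kcal/mol at ωB97M-V/def2-TZVP//B3LYP-D3(BJ)/def2-SVP in the gas phase, in free energy (harmonic, 1 M), above the reactant at its lowest located minimum. With both changes, the step has a barrier of 27.1 kcal/mol at ωB97M-V/def2-TZVP//B3LYP-D3(BJ)/def2-SVP in the gas phase, in free energy (low modes after Grimme, 1 M), above the reactant at its lowest located minimum.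

Now the level of theory. With the saddle point and the minima on both sides kept as optimised at B3LYP-D3(BJ)/def2-SVP, the barrier in electronic energy above the reactant at its lowest located minimum in the gas phase comes to 29.4 kcal/mol at B3LYP-D3(BJ)/def2-SVP, 25.1 kcal/mol at M06-2X/6-311+G(d,p), 25.7 kcal/mol at M06-2X/def2-TZVP, 27.9 kcal/mol at ωB97X-D/6-311+G(d,p) and 26.8 kcal/mol at ωB97M-V/def2-TZVP. One by one, going from B3LYP-D3(BJ)/def2-SVP to M06-2X/6-311+G(d,p)//B3LYP-D3(BJ)/def2-SVP, in electronic energy in the gas phase, lowers the barrier, counted from the reactant at its lowest located minimum, by 4.3 kcal/mol. In the same way, going from B3LYP-D3(BJ)/def2-SVP to M06-2X/def2-TZVP//B3LYP-D3(BJ)/def2-SVP, in electronic energy in the gas phase, lowers the barrier, counted from the reactant at its lowest located minimum, by 3.7 kcal/mol. Finally, going from B3LYP-D3(BJ)/def2-SVP to ωB97X-D/6-311+G(d,p)//B3LYP-D3(BJ)/def2-SVP, in electronic energy in the gas phase, lowers the barrier, counted from the reactant at its lowest located minimum, by 1.5 kcal/mol.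

Four continuum treatments come last. In the calculation, going from the gas phase to a conductor-like polarizable continuum model of acetonitrile at B3LYP-D3(BJ)/def2-SVP, in electronic energy, lowers the barrier, counted from the reactant at its lowest located minimum, by 2.4 kcal/mol. Next, going from the gas phase to the SMD (solvation model based on density) continuum model of acetonitrile at B3LYP-D3(BJ)/def2-SVP, in electronic energy, lowers the barrier, counted from the reactant at its lowest located minimum, by 2.2 kcal/mol. Then, going from the gas phase to a conductor-like polarizable continuum model of toluene at B3LYP-D3(BJ)/def2-SVP, in electronic energy, lowers the barrier, counted from the reactant at its lowest located minimum, by 1.3 kcal/mol. Finally, going from the gas phase to the SMD (solvation model based on density) continuum model of toluene at B3LYP-D3(BJ)/def2-SVP, in electronic energy, moves the barrier, counted from the reactant at its lowest located minimum, by 0.9 kcal/mol: the two values count as about the same.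

The step leads to a 7.6 kcal/mol reaction energy at ωB97M-V/def2-TZVP//B3LYP-D3(BJ)/def2-SVP in the gas phase, in electronic energy, between the minima at the two ends of the path. The geometry's own level gives an 8.6 kcal/mol reaction energy at B3LYP-D3(BJ)/def2-SVP in the gas phase, in electronic energy, between the minima at the two ends of the path. Reactant and product show an 8.9 kcal/mol reaction energy at ωB97M-V/def2-TZVP//B3LYP-D3(BJ)/def2-SVP in the gas phase, in electronic energy, between the reactant and the product, each at its lowest located minimum. The blind forecast of 1.5 kcal/mol for the reaction energy in electronic energy between the reactant and the product, each at its lowest located minimum at ωB97M-V/def2-TZVP//B3LYP-D3(BJ)/def2-SVP in the gas phase was 7.4 kcal/mol too low.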